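`c1csc([C:9]#[N+:3][O-:1])c1.C/[CH:7]=[CH:2]\C=O`

A ring of five atoms, O1, N3, C9, C2 and C7, is where the bonds change in `c1csc([C:9]#[N+:3][O-:1])c1.C/[CH:7]=[CH:2]\C=O>>C[C@H:7]1[O:1][N:3]=[C:9](c2cccs2)[C@H:2]1C=O`. As drawn, from left to right, this step is a 1,3-dipolar cycloaddition of a nitrile oxide to an alkene. On the left, C9 carries a thiophene ring and is bonded to N3, which is bonded to O1; the double bond C2-C7 carries a carbonyl group on C2 and a methyl group on C7. Two bonds form, C9-C2 and O1-C7, so a ring closes. C2-C7 drops to a single bond, and C9-N3, drawn triple on the left, stands double on the right. In the transition state, the aldehyde carbonyl group is s-trans to the reacting double bond C2-C7.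

How high is the saddle point of this step? Which number deserves the name barrier, and what becomes of it when the kind of energy, the level of theory or the medium changes? The setting, unless another is named: electronic energy, ωB97M-V/def2-TZVP//B3LYP-D3(BJ)/def2-SVP, the gas phase, with a barrier measured from the separated molecules. The starting figure for this step is a barrier of 9.6 kcal/mol in electronic energy above the separated molecules at ωB97M-V/def2-TZVP//B3LYP-D3(BJ)/def2-SVP in the gas phase.

The first correction concerns vibration. Zero-point energy is the vibrational energy that a molecule keeps even in its lowest vibrational state. Adding this term gives a barrier of 10.5 kcal/mol in electronic energy with zero-point energy above the separated molecules at ωB97M-V/def2-TZVP//B3LYP-D3(BJ)/def2-SVP in the gas phase. Enthalpy comes next, with a barrier of 10.0 kcal/mol in enthalpy above the separated molecules at ωB97M-V/def2-TZVP//B3LYP-D3(BJ)/def2-SVP in the gas phase.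

Free energy is the following step, and the calculation places a barrier of 22.9 kcal/mol in free energy (harmonic, 1 atm) above the separated molecules at ωB97M-V/def2-TZVP//B3LYP-D3(BJ)/def2-SVP in the gas phase. The treatment of low modes then enters, with a barrier of 23.9 kcal/mol in free energy (low modes after Grimme, 1 atm) above the separated molecules at ωB97M-V/def2-TZVP//B3LYP-D3(BJ)/def2-SVP in the gas phase. The standard state remains. For the harmonic treatment, the step has a barrier of 21.0 kcal/mol in free energy (harmonic, 1 M) above the separated molecules at ωB97M-V/def2-TZVP//B3LYP-D3(BJ)/def2-SVP in the gas phase. For the low modes after Grimme, the step has a barrier of 22.0 kcal/mol in free energy (low modes after Grimme, 1 M) above the separated molecules at ωB97M-V/def2-TZVP//B3LYP-D3(BJ)/def2-SVP in the gas phase.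

Now the geometries stay and the level of theory changes. On the geometries optimised at B3LYP-D3(BJ)/def2-SVP, the saddle point's and those of the minima on both sides, the barrier in electronic energy above the separated molecules in the gas phase comes to 6.5 kcal/mol at B3LYP-D3(BJ)/def2-SVP, 4.1 kcal/mol at B3LYP-D3(BJ)/6-31G(d), 6.9 kcal/mol at PBE0-D3(BJ)/def2-SVP, 10.7 kcal/mol at ωB97X-D/6-311+G(d,p) and 9.6 kcal/mol at ωB97M-V/def2-TZVP.

The medium is the last thing to vary. For acetonitrile, going from the gas phase to the SMD (solvation model based on density) continuum model of acetonitrile at B3LYP-D3(BJ)/def2-SVP, in electronic energy, raises the barrier, counted from the separated molecules, by 1.8 kcal/mol. For toluene, going from the gas phase to the SMD (solvation model based on density) continuum model of toluene at B3LYP-D3(BJ)/def2-SVP, in electronic energy, raises the barrier, counted from the separated molecules, by 1.8 kcal/mol.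

Where does the step lead? The path ends with a reaction energy of -30.7 kcal/mol in electronic energy between the minima at the two ends of the path at B3LYP-D3(BJ)/def2-SVP in the gas phase. The step closes with a reaction energy of -41.8 kcal/mol in electronic energy between the minima at the two ends of the path at ωB97M-V/def2-TZVP//B3LYP-D3(BJ)/def2-SVP in the gas phase.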